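The bonds to be made in `Br[C:6]#[N+:1][O-:7].CC(C)C(=O)[CH:4]=[CH2:8]>>CC(C)C(=O)[C@@H:4]1[C:6](Br)=[N:1][O:7][CH2:8]1` are C6-C4 and O7-C8, and none is broken outright. C6-N1 drops to a double bond, and C4-C8 drops to a single bond. O7-N1 is drawn single on both sides of the arrow.

The left partner is a nitrile oxide, a chain of bromine, C6, N1 and O7. C6 carries the bromine and is triple-bonded to N1, N1 bears a formal positive charge, and O7 bears a formal negative charge. The two ends of the reacting chain are therefore C6 and O7.

The right partner is a ketone with an isopropyl group on one side of the carbonyl carbon and a vinyl group on the other. Its double bond runs from C4, which carries the carbonyl carbon and one hydrogen, to C8, the methylene end. The pairing as drawn joins C6 to C4 and O7 to C8, which places the oxygen on the methylene end and the carbon of the chain on the carbon that bears the ketone.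

Reading the product `CC(C)C(=O)[C@H:4]1[CH2:8][O:7][N:1]=[C:6]1Br` round its ring gives C4, C6, N1, O7, C8 and back to C4, a ring of five atoms as drawn. Bromine stays on C6, and the formal charges on N1 and O7 are gone. C4 now has four different neighbours: hydrogen, the carbonyl carbon, C6 and C8. It is drawn with one configuration. The ketone and its isopropyl group stand on C4 as a substituent, drawn the same on both sides of the arrow.

C6-C4 and O7-C8 form in the same step, and at its saddle point the reacting atoms form a ring of five atoms, with the ketone's carbonyl group s-cis to the reacting C4-C8 double bond.

Each number in a solvent rests on single points at the gas-phase geometries, in electronic energy at B3LYP-D3(BJ)/def2-SVP, and is set against the gas phase; the barrier is counted from the complex of the two partners; up to 0.5 kcal/mol counts as about the same. For this step the calculation gives a barrier of 9.9 kcal/mol in the gas phase. In acetonitrile the conductor-like model lowers the barrier by 0.7 kcal/mol and SMD lowers it by 1.2 kcal/mol. In toluene the conductor-like model lowers the barrier by 0.4 kcal/mol and SMD lowers it by 0.5 kcal/mol: both count as about the same as in the gas phase. In the conductor-like model the barrier comes out about the same in acetonitrile and in toluene: 0.3 kcal/mol apart. Charges are IAO charges. The labelled atoms are C6, N1 and O7 of the nitrile oxide and C4 and C8 of the vinyl group; at them C6-C4 and O7-C8 form, C6-N1 drops to a double bond and C4-C8 drops to a single bond. At the transition state the labelled atoms bear 0.24 e less charge, signs aside, than at the reactant end of the path. Of every 100 steps computed alike whose labelled atoms bear over 0.10 e less charge, signs aside, at the transition state, acetonitrile in the conductor-like model lowers the barrier in 31, leaves it about the same in 36 and raises it in 33: this step is one of the 31 with the lower barrier; in SMD acetonitrile lowers this step's barrier.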